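Two bonds have to be made in `Fc1cc(F)cc([C:3]([CH:1]=[C:6]=[O:7])=[O:4])c1.C1C[C:2](=[O:9])C1>>Fc1cc(F)cc([C:3]2=[CH:1][C:6](=[O:7])[O:9][C:2]3(CCC3)[O:4]2)c1`: O4-C2 and C6-O9 are the new bonds on the product side. As drawn, from left to right, this step is a [4+2] cycloaddition of an alpha-oxoketene with a carbonyl compound to a 1,3-dioxin-4-one. One reactant, `[O:7]=[C:6]=[CH:1][C:3](=[O:4])c1cc(F)cc(F)c1`, is a ketene with a ketone group on its carbon C1. In this molecule C1 is double-bonded to C6, C6 is double-bonded to O7, and C1 is singly bonded to the ketone carbon C3, whose oxygen is O4. C1 carries one hydrogen. C3 bears a phenyl ring with fluorine atoms at both positions meta to C3. The other reactant, `[O:9]=[C:2]1CCC1`, is cyclobutanone, a ketone in a four-membered ring. Its carbonyl carbon is C2, its carbonyl oxygen is O9, and two methylene groups of the ring are attached to C2. The product, `[O:7]=[C:6]1[CH:1]=[C:3](c2cc(F)cc(F)c2)[O:4][C:2]2(CCC2)[O:9]1`, holds a six-membered ring. That ring runs through C3, C1, C6, O9, C2 and O4. No pair of bonded atoms is parted in this step. O4-C3 drops to a single bond, C1-C6 drops to a single bond, and C2-O9 drops to a single bond. C3-C1 rises to a double bond. In the product C6 is a carbonyl carbon bearing O7 and the ring oxygen O9. C2 is bonded to both ring oxygens, O4 and O9, and is the atom shared by the six-membered ring and the four-membered ring. The energies are electronic, in the gas phase; a reaction energy is the difference between the separate, relaxed molecules of the two sides; both levels are run on one set of geometries, from B3LYP-D3(BJ)/def2-SVP. From B3LYP-D3(BJ)/def2-SVP to B3LYP-D3(BJ)/def2-TZVP this step's reaction energy goes from -30.6 kcal/mol to -23.3 kcal/mol; the shift is +7.3 kcal/mol. Within the class, over 473 counted steps, the median shift is +7.6 kcal/mol and eight of ten fall between +6.4 kcal/mol and +9.2 kcal/mol; this step, one of those counted, lies inside that span. Given a further step of the class, add 7.6 kcal/mol to the value at B3LYP-D3(BJ)/def2-SVP, and the result estimates that step's reaction energy at B3LYP-D3(BJ)/def2-TZVP; 1.6 kcal/mol is the margin, as far as that span reaches from the median; that margin is on the change of level alone. Applied to this step, the rule turns -30.6 kcal/mol into -23.0 kcal/mol (plus 7.6 kcal/mol), against -23.3 kcal/mol at B3LYP-D3(BJ)/def2-TZVP; the two values lie 0.3 kcal/mol apart, inside the margin. B3LYP-D3(BJ)/def2-TZVP puts this step's reaction energy too high: on the same geometries ωB97M-V/def2-TZVP gives -29.4 kcal/mol.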